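A: The forecaster thought at once of a ring closure within one molecule. In `C[C:7](C)=[C:8](C)[N:2]=[C:5]=O` the chain runs C7, C8, N2, C5, and the product `CC1=NC(=O)C1(C)C` has those four atoms in a ring.

B: Which bonds does the drawing change?

A: C7-C5 forms. C8-C7 drops to a single bond. C8-N2 rises to a double bond. N2-C5 drops to a single bond. The oxygen stays on C5, and C7 keeps its two methyl groups.

B: How did the forecaster get from there to a barrier?

A: The forecaster reasoned that a ring of four atoms with two trigonal carbons would be costly to build. It reasoned that the isocyanate group would give up the stabilization of its cumulated double bonds. The two methyl groups on C7 were expected to add to the cost as C5 approaches. The forecaster concluded that the climb would be demanding.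

B: And the place of the transition state?

A: The forecaster expected the step to cost energy overall. It reasoned that the transition state should therefore look like the ring, with the new bond already advanced.

B: The forming distance?

A: The forecaster thought of four-electron closures of this kind and their usual forming distance. It expected the value here to be somewhat shorter than in a plain hydrocarbon.

B: Now the calculation. What does the path look like?

A: The path runs in one stage. The saddle point shows C7-C5 measuring 2.02 Å at the transition state, and the closed ring has C7-C5 measuring 1.56 Å at the product end of the path.

B: What do the bond orders say?

A: A note on definitions: charges are IAO charges and bond orders are Wiberg bond orders in the IAO basis, at B3LYP-D3(BJ)/def2-SVP. The calculation gives C7-C5 with a bond order of 0.42 at the transition state, and C7-C5 stands at 44% of its change in bond order. Around the ring it gives C8-C7 with a bond order of 1.28, C8-N2 with a bond order of 1.33 and N2-C5 with a bond order of 1.37.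

B: Does charge build up at the two ends that join?

A: The calculation gives C7 with a charge of 0.00 e at the reactant end of the path and C5 with a charge of 0.49 e. At the saddle point it gives C7 with a charge of -0.08 e at the transition state and C5 with a charge of 0.47 e.

B: Then the energies. By which convention?

A: The convention is this: unless something else is named, an energy here is an electronic energy at ωB97M-V/def2-TZVP on geometries from B3LYP-D3(BJ)/def2-SVP in the gas phase, and a barrier is counted from the minimum at the reactant end of the path. According to the calculation, the same saddle point gives a barrier in electronic energy above the minimum at the reactant end of the path in the gas phase of 45.5 kcal/mol at B3LYP-D3(BJ)/def2-SVP, 43.9 kcal/mol at M06-2X/def2-TZVP and 40.6 kcal/mol at ωB97M-V/def2-TZVP.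

B: And the two ends of the path?

A: The calculation gives a reaction energy of 11.3 kcal/mol in electronic energy between the minima at the two ends of the path at ωB97M-V/def2-TZVP//B3LYP-D3(BJ)/def2-SVP in the gas phase.

B: Take the verdicts item by item. The distance?

A: On C7-C5: the blind forecast of 2.05 Å for C7-C5 at the transition state came out 0.03 Å too long, which counts as a hit.

B: The position along the path?

A: On that point, the blind forecast that the transition state would be late does not hold: the transition state is central.

B: The height?

A: On the barrier, the blind forecast of 36.0 kcal/mol for the barrier in electronic energy above the minimum at the reactant end of the path at ωB97M-V/def2-TZVP//B3LYP-D3(BJ)/def2-SVP in the gas phase came out 4.6 kcal/mol too low.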